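Look at the bonds to be made and broken in `[H]/[N:8]=[CH:9]/CC(=C)[CH:6]([NH2:4])[CH2:1]C>>[H]/[N:4]=[CH:6]/C(=C)C[CH:9]([NH2:8])[CH2:1]C`: C9-C1 and N8-H4 form, C1-C6 and N4-H4 break. A class means here the same pattern of bonds that form, break or change their order, between the same elements; its members are steps of two public data sets, computed anew.

What is the reactant? It is a single open-chain molecule with two nitrogen groups. At one end stands an imine: N8 carries one hydrogen and a double bond to C9, and C9 carries one hydrogen. C9 is bonded to a methylene carbon, and that carbon is bonded to an unlabelled carbon with a terminal carbon-carbon double bond. This unlabelled carbon is bonded in turn to C6.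

What sits on C6? You find one hydrogen, the amino group of N4 and an ethyl group, attached through C1. N4 carries two hydrogens, and H4 is one of them. C1 carries two hydrogens and a methyl group.

Which atoms change partners? C1 leaves C6 and bonds to C9, while H4 leaves N4 and bonds to N8. C6-N4 rises to a double bond, and C9-N8 drops to a single bond. Now count round the saddle point: the reacting atoms C1, C6, N4, H4, N8 and C9 make up a ring of six atoms at the transition state.

And what is new in the product? The imine now stands at the other end of the chain: N4 carries one hydrogen and a double bond to C6, and C6 is bonded directly to the carbon with the terminal double bond. C9 now bears the ethyl group, an amino group and one hydrogen.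

The geometries come from B3LYP-D3(BJ)/def2-SVP; the barriers, electronic energies in the gas phase, count from the minimum at the reactant end of the path. At M06-2X/def2-TZVP this step's barrier is 75.9 kcal/mol, at ωB97M-V/def2-TZVP 77.0 kcal/mol: a move by +1.1 kcal/mol. The class's own record, 42 steps computed alike: a median move of +0.7 kcal/mol, eight of ten from -0.6 kcal/mol to +1.6 kcal/mol: this step lies inside that span. Add the class's median to a barrier at M06-2X/def2-TZVP: in eight of ten or more of these steps the sum lay within 1.3 kcal/mol of the barrier at ωB97M-V/def2-TZVP; on a next step of the class allow for as much. On this step itself 75.9 kcal/mol with the median added gives 76.6 kcal/mol, 0.4 kcal/mol from the 77.0 kcal/mol at ωB97M-V/def2-TZVP: within that allowance; taken as it is, the barrier at M06-2X/def2-TZVP misses that at ωB97M-V/def2-TZVP by 1.1 kcal/mol; this step is one of the 42 steps counted.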